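Across `[CH:3]#[N+:6][NH-:1].c1ccc([C:7]#[CH:9])nc1>>c1ccc(-[c:7]2[cH:3][n:6][nH:1][cH:9]2)nc1`, the bonds to be made are C3-C7 and N1-C9. No bond breaks outright. As drawn, from left to right, this step is a 1,3-dipolar cycloaddition of a nitrile imine to an alkyne.

The nitrile imine `[CH:3]#[N+:6][NH-:1]` is a chain of three heavy atoms: C3, N6 and N1. C3 is its carbon end and carries one hydrogen. It is joined by a triple bond to N6, the middle nitrogen, which carries the formal positive charge and no hydrogen. N6 is joined by a single bond to N1, the nitrogen end, which carries one hydrogen and the formal negative charge. These two hydrogens are the only substituents on this molecule.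

The alkyne `[CH:9]#[C:7]c1ccccn1` has its triple bond between C7 and C9. C9 is the terminal carbon and carries one hydrogen. C7 carries the pyridine ring, attached through the ring carbon next to the ring nitrogen. That six-membered ring has no bond among those that change.

The two molecules pair up end to end. C3, the carbon end of the nitrile imine, bonds to C7, the alkyne carbon that bears the pyridine ring. N1, the nitrogen end, bonds to C9, the terminal carbon.

The product `c1ccc(-[c:7]2[cH:3][n:6][nH:1][cH:9]2)nc1` contains a new five-membered pyrazole ring. In it, C7 bears the pyridine ring, while C3, C9 and N1 each keep their hydrogen and N6 bears none. The formal charges of the nitrile imine are gone.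

Counted from the separated molecules: electronic energies, gas phase, geometries from B3LYP-D3(BJ)/def2-SVP throughout. This step's barrier reads 9.1 kcal/mol at B3LYP/def2-SVP and 3.9 kcal/mol at B3LYP-D3(BJ)/def2-SVP, a move by -5.2 kcal/mol. For that change the class's median is -5.8 kcal/mol over 103 steps computed alike; eight of ten lie between -7.5 kcal/mol and -4.8 kcal/mol; this step lies inside that span. The barrier at B3LYP/def2-SVP with the class's median added came within 1.7 kcal/mol of the barrier at B3LYP-D3(BJ)/def2-SVP in eight of ten or more of these steps: allow for as much on a next step of the class. For this step too the sum came within the allowance: 3.3 kcal/mol, 0.6 kcal/mol from its barrier at B3LYP-D3(BJ)/def2-SVP.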